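`C[C:2]1=[CH:4][CH:3]=[CH:7]C1.COC(=O)C[CH:5]=[O:6]`

Six atoms make up the ring in which the bonds change at the saddle point of this step: C2, C4, C3, C7, O6 and C5 in `C[C:2]1=[CH:4][CH:3]=[CH:7]C1.COC(=O)C[CH:5]=[O:6]>>COC(=O)C[C@@H:5]1[C@:2]2(C)C[C@@H:7]([CH:3]=[CH:4]2)[O:6]1`. The transition state is exo.

The step drawn here, read from left to right, is a hetero-Diels-Alder reaction of a diene with a heterodienophile.

What can be read off the drawn structures? In `C[C:2]1=[CH:4][CH:3]=[CH:7]C1` the methyl group stands on C2, and the diene runs from C2 through C4 and C3 to C7. In `COC(=O)C[CH:5]=[O:6]` the aldehyde carbon C5 carries O6 and a methylene group that leads to the ester group. Two bonds form: C2-C5 and C7-O6. C4-C3 rises to a double bond. C2-C4 and C3-C7 drop to single bonds, and C5-O6 drops to a single bond. C2 and C7 stay joined through the methylene carbon of the five-membered ring.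

Where does the geometry come from? The saddle point and the minima on both sides were optimised at B3LYP-D3(BJ)/def2-SVP in gas phase, and every other level named below is a single point on those geometries. Here the level is B3LYP-D3(BJ)/def2-SVP in the gas phase, energies are told in electronic energy and a barrier is measured from the separated molecules, save where something else is named.

What does a change of level do to the barrier of this one saddle point? The first change touches the basis set alone: in electronic energy in the gas phase, the change from B3LYP-D3(BJ)/def2-SVP to B3LYP-D3(BJ)/def2-TZVP//B3LYP-D3(BJ)/def2-SVP raises the barrier, counted from the separated molecules, by 3.5 kcal/mol. A second functional and a new basis set enter in one change: in electronic energy in the gas phase, the change from B3LYP-D3(BJ)/def2-SVP to M06-2X/def2-TZVP//B3LYP-D3(BJ)/def2-SVP raises the barrier, counted from the separated molecules, by 4.2 kcal/mol. A third functional enters on that same basis set: in electronic energy in the gas phase, the change from B3LYP-D3(BJ)/def2-SVP to PBE0-D3(BJ)/def2-TZVP//B3LYP-D3(BJ)/def2-SVP moves the barrier, counted from the separated molecules, by 0.1 kcal/mol: the two values count as about the same. A fourth functional on that basis set closes the series: in electronic energy in the gas phase, the change from B3LYP-D3(BJ)/def2-SVP to ωB97M-V/def2-TZVP//B3LYP-D3(BJ)/def2-SVP raises the barrier, counted from the separated molecules, by 3.4 kcal/mol.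

How high does the barrier itself stand at each level? The same order applies here, with M06-2X/6-31G(d) in its place beside the other levels. On the geometries optimised at B3LYP-D3(BJ)/def2-SVP, the saddle point's and those of the minima on both sides, the barrier in electronic energy above the separated molecules in the gas phase comes to 18.5 kcal/mol at B3LYP-D3(BJ)/def2-SVP, 22.0 kcal/mol at B3LYP-D3(BJ)/def2-TZVP, 19.5 kcal/mol at M06-2X/6-31G(d), 22.7 kcal/mol at M06-2X/def2-TZVP, 18.4 kcal/mol at PBE0-D3(BJ)/def2-TZVP and 21.9 kcal/mol at ωB97M-V/def2-TZVP.

Now the reaction energies, which compare the two sides of the step. The calculation assigns the step a reaction energy of -11.1 kcal/mol between the separate, relaxed molecules of the two sides, in electronic energy at B3LYP-D3(BJ)/def2-SVP in the gas phase. Exchanging the basis set on the same functional brings a reaction energy of -4.2 kcal/mol between the separate, relaxed molecules of the two sides, in electronic energy at B3LYP-D3(BJ)/def2-TZVP//B3LYP-D3(BJ)/def2-SVP in the gas phase. The second functional enters with a reaction energy of -18.1 kcal/mol between the separate, relaxed molecules of the two sides, in electronic energy at M06-2X/6-31G(d)//B3LYP-D3(BJ)/def2-SVP in the gas phase. That functional on the other basis set stands at a reaction energy of -12.3 kcal/mol between the separate, relaxed molecules of the two sides, in electronic energy at M06-2X/def2-TZVP//B3LYP-D3(BJ)/def2-SVP in the gas phase. The third functional shows a reaction energy of -14.0 kcal/mol between the separate, relaxed molecules of the two sides, in electronic energy at PBE0-D3(BJ)/def2-TZVP//B3LYP-D3(BJ)/def2-SVP in the gas phase. The fourth closes the series with a reaction energy of -13.5 kcal/mol between the separate, relaxed molecules of the two sides, in electronic energy at ωB97M-V/def2-TZVP//B3LYP-D3(BJ)/def2-SVP in the gas phase.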